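The piperazinedione ring, with its carbonyl groups, its butylidene arm and its methoxybenzylidene arm, stays untouched on both sides of the step, and the other ring nitrogen keeps its hydrogen. The methylene that links the ring to the reacting alkene also stays in place. The starting complex is a copper hydride carrying this allyl piperazinedione side-on at its alkene: `[CuH:3]<-1(<-[CH2:2]=[CH:1]1Cn1c(=O)/c([nH]c(/c1=C/c1ccc(cc1)OC)=O)=C/CCC)(<-[P](C)(C)C)<-[P:5](C)(C)C>>[Cu:3](<-[P](C)(C)C)([C@H:1]([CH3:2])Cn1c(/c([nH]c(/c1=C/c1ccc(cc1)OC)=O)=C/CCC)=O)<-[P:5](C)(C)C`.

What happens here is an insertion of an alkene into a copper-hydrogen bond that leaves copper on the inner carbon. At the start Cu3 carries two trimethylphosphine ligands, and the same metal carries the hydride H3 and the alkene C1-C2. C1 is the inner alkene carbon, attached to the methylene on ring nitrogen, and C2 is the terminal carbon. The energies and coordinates were taken from OrbMol v2, a neural network potential; OrbMol v2 approximates ωB97M-V/def2-TZVPD; a small network trained at that level on similar steps corrected both geometries and energies. As the drawing has it, C2-H3 forms while Cu3-H3 and Cu3-C2 break.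

The drawing fixes the moving atoms and leaves several matters open. Does the opposite orientation of the alkene enter this account? The direction of addition was set by the drawing and not found by the calculation, and the direction with Cu3 on C2 is not told here. Did the search reach beyond the allyl group? No other reactive group of the molecule was tried. Which spin state applies? The complex was taken as a singlet throughout.

How far has H3 travelled at the transition state? Cu3-H3 is 1.60 Å before the step and 1.61 Å at the saddle. C2-H3 goes from 1.70 Å at the saddle to 1.10 Å after the step. How does the metal hold the terminal carbon along the path? Cu3-C2 is 2.21 Å before the step, 2.12 Å at the transition state and 2.93 Å after the step. What becomes of the alkene itself? C1-C2 moves from 1.36 Å through 1.42 Å at the transition state to 1.53 Å. After the step, copper holds an alkyl group, C2 is a methyl group and C1 is a stereocentre in the drawing. Cu3-C1 is 2.03 Å after the step. Cu3-P5 runs from 2.24 Å at the transition state to 2.26 Å after the step.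

Barriers count from the first minimum, in gas-phase electronic energy. The energy profile opens with a climb of 10.4 kcal/mol to the saddle point. The path was traced from one initial conformer. Counted from the start, the final form is 15.9 kcal/mol lower. The final form faces a return barrier of 26.3 kcal/mol. Zero-point energy is not part of the electronic energies, and a hydrogen moves in this step.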